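Begin with me at the reactant end of the path, with the anion `COC(=O)Oc1cc[c:7]2c(c1)[c:2]([C:1](=[O:9])[O-:8])[n:3][o:10]2` in front of you. It holds a five-membered ring fused to a benzene ring. Read that ring atom by atom: C7 carries O10, O10 is bonded to N3, N3 is bonded to C2, and C2 is joined through a fusion carbon back to C7. On C2 sits the carboxylate group, which is C1 with its two oxygens, O8 carrying the negative charge and O9 the double bond. The benzene ring also carries a methyl carbonate group, and you will find that group unchanged on the other side of the arrow.

Now take the reaction as drawn: `COC(=O)Oc1cc[c:7]2c(c1)[c:2]([C:1](=[O:9])[O-:8])[n:3][o:10]2>>COC(=O)Oc1cc[c:7]([O-:10])c([C:2]#[N:3])c1.[C:1](=[O:9])=[O:8]`. As drawn, from left to right, this step is a Kemp decarboxylation, in which a 1,2-benzisoxazole-3-carboxylate loses carbon dioxide as the N-O bond breaks, drawn as one step.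

Count what the drawing asks for. Two bonds break, C1-C2 and N3-O10. C1 leaves with O8 and O9 as carbon dioxide. C2 and N3 become the cyano group on the benzene ring. O10 remains on C7 and now bears the negative charge. With N3-O10 gone, the five-membered ring is open, and with C1-C2 gone, the carboxylate group is off the ring.

You need a common scale for what comes next. Unless something else is named, an energy here is an electronic energy at B3LYP-D3(BJ)/ma-def2-SVP (with p functions on hydrogen) in a conductor-like polarizable continuum model of acetonitrile and a barrier is counted from the minimum at the reactant end of the path; the geometries were optimised in that medium too. Also, the charges are IAO charges and the bond orders are of Wiberg's kind, in the IAO basis.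

Now keep your eye on the two breaking bonds, C1-C2 and N3-O10. 25% into the stretch of the path in which the bonds change, the electronic energy at B3LYP-D3(BJ)/ma-def2-SVP (with p functions on hydrogen) in a conductor-like polarizable continuum model of acetonitrile stands at 13.1 kcal/mol above the minimum at the reactant end of the path; C1-C2 is 1.62 Å long (bond order 0.79), N3-O10 is 1.76 Å long (0.76).

Do these two bonds change at the same pace, or does one go ahead of the other? Along the path N3-O10 changes before C1-C2. And where does each of them reach the midpoint of its change? N3-O10 reaches half of its change at 43% of the stretch of the path in which the bonds change, and C1-C2 reaches half of its change at 58% of that stretch. The path runs in one stage.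

Where does the transition state lie? The transition state is reached at 55% of the stretch of the path in which the bonds change. Stay at that place and read C1-C2 and N3-O10 once again. 55% into the stretch of the path in which the bonds change, the electronic energy at B3LYP-D3(BJ)/ma-def2-SVP (with p functions on hydrogen) in a conductor-like polarizable continuum model of acetonitrile stands at 20.5 kcal/mol above the minimum at the reactant end of the path; C1-C2 is 1.81 Å long (bond order 0.50), N3-O10 is 2.11 Å long (0.36).

How far have the two bonds come there? At the transition state the two breaking bonds stand, on average, at 56% of their change in bond order; under 40% counts as early and over 60% as late, so it is central; the per cent of the stretch measures something else, the place on the way. And which of the two stands further on? At the transition state, N3-O10 is further along than C1-C2.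

How high is the climb to this point? The climb comes out as a 20.5 kcal/mol barrier at B3LYP-D3(BJ)/ma-def2-SVP (with p functions on hydrogen) in a conductor-like polarizable continuum model of acetonitrile, in electronic energy, above the minimum at the reactant end of the path. Beside it stands a 28.3 kcal/mol barrier at ωB97M-V/def2-TZVP//B3LYP-D3(BJ)/ma-def2-SVP (with p functions on hydrogen) in a conductor-like polarizable continuum model of acetonitrile, in electronic energy, above the minimum at the reactant end of the path.

The point at 55% of the stretch of the path in which the bonds change is not the path's end: its energy stands 46.3 kcal/mol above the minimum at the product end of the path. The step comes out with a reaction energy of -25.8 kcal/mol at B3LYP-D3(BJ)/ma-def2-SVP (with p functions on hydrogen) in a conductor-like polarizable continuum model of acetonitrile, in electronic energy, between the minima at the two ends of the path.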